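Which bonds have to be made and broken in `CC(C)(c1ccoc1)[C:8]#[CH:1].C[S:3][OH:4]>>CC(C)(c1ccoc1)/[CH:8]=[CH:1]/[S@@:3](C)=[O:4]`? As drawn, from left to right, this step is a syn addition of a sulfenic acid to an alkyne over five centres, giving the vinyl sulfoxide. C8-H4 and C1-S3 form, and O4-H4 breaks.

What does each molecule bring to those bonds? The alkyne `[CH:1]#[C:8]C(C)(C)c1ccoc1` has its triple bond between C1 and C8. C1 is the terminal carbon and bears one hydrogen. C8 bears a quaternary carbon, which also carries two methyl groups and a furan ring, attached at a ring carbon that is not next to the ring oxygen. The sulfenic acid `C[S:3][OH:4]` has S3 bonded to a methyl group and to O4, and O4 bears H4.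

What is new in the product? In the vinyl sulfoxide `C[S@@:3](=[O:4])/[CH:1]=[CH:8]/C(C)(C)c1ccoc1`, C8-C1 is a double bond, with S3 and the quaternary carbon on opposite sides of it. C8 now bears the former H4 and the quaternary carbon, C1 bears S3 and its hydrogen, and S3 carries O4 as a doubly bonded oxygen beside its methyl group.

On geometries from B3LYP-D3(BJ)/def2-SVP throughout: electronic energies in the gas phase, with barriers from the separated molecules. From M06-2X/def2-TZVP to ωB97M-V/def2-TZVP this step's barrier goes from 15.4 kcal/mol to 14.5 kcal/mol: by -0.9 kcal/mol. In its class, 338 steps computed alike, the same change comes to -0.6 kcal/mol in the median and to between -1.1 kcal/mol and -0.3 kcal/mol in eight of ten: this step lies inside that span. The barrier at ωB97M-V/def2-TZVP of a next step computed alike is estimated by its barrier at M06-2X/def2-TZVP with the class's median added, give or take 0.5 kcal/mol: for eight of ten or more of the counted steps the allowance was enough. With no median added, this step's two barriers, 15.4 kcal/mol and 14.5 kcal/mol, are 0.9 kcal/mol apart; the sum with the median, 14.8 kcal/mol, is 0.3 kcal/mol off, within the allowance. This step belongs to the 338 steps counted.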